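Start with what is drawn, since nothing can be weighed until that is clear: `C=[N:5][N:8](C)CN.C[NH:4]C>>C=[N:5][N:4](C)C.C[NH:8]CN`. The forecaster thought of an exchange at the imine nitrogen N5 in which N4 would arrive and N8 would leave with H4. The drawing itself fixes the bookkeeping: two bonds form, N4-N5 and N8-H4, and two bonds break, H4-N4 and N8-N5. Partner A is `C[NH:4]C`, which bears N4 and H4, and partner B is `C=[N:5][N:8](C)CN`, which bears N5 and N8.

What could be inferred from the structures alone? The forecaster reasoned that one nitrogen-nitrogen bond would be traded for another of the same type. It concluded that the two sides should lie close in energy. The forecaster judged that this balance and the symmetric character of the exchange should give a central transition state. It pictured the forming N4-N5 bond stretched partway between a full bond and none. It expected H4 to sit roughly midway between the two nitrogens. For the barrier, the forecaster argued that the four-centre pattern itself should be the main difficulty. It reasoned that the angles at the migrating hydrogen would be far from linear. It also expected substitution at an imine nitrogen to be harder than at a carbonyl carbon because the charge developing on the departing N8 would be poorly delocalized.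

Three things now have to be established: how long the changing bonds are at the saddle point, how far each has come, and how high the climb is. Is there even a single saddle point joining the two sides? The calculation locates one with a single imaginary frequency of 564i cm-1, and the path runs in one stage.

Take the new bond between the two heavy atoms. The optimised structure has N4-N5 at 2.02 Å at the transition state, against N4-N5 at 1.35 Å at the product end of the path. For this bond, the blind forecast of 1.85 Å for N4-N5 at the transition state was 0.17 Å too short.

And the proton's new partner? The path brings N8-H4 at 1.06 Å, against N8-H4 at 1.02 Å at the product end of the path. The blind forecast of 1.35 Å for N8-H4 at the transition state was 0.29 Å too long.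

The bonds that break need the same check. The reactant end of the path has H4-N4 at 1.02 Å at the reactant end of the path and N8-N5 at 1.34 Å. At the saddle point stand H4-N4 at 1.70 Å at the transition state and N8-N5 at 1.78 Å.

A distance is only an indirect measure of bonding, so what does the electron density say? The bond orders are of Wiberg's kind, in the IAO basis and the charges are IAO charges, at B3LYP-D3(BJ)/def2-SVP. The forming pair shows N8-H4 with a bond order of 0.73 at the transition state and N4-N5 with a bond order of 0.48. The breaking pair shows H4-N4 with a bond order of 0.16 and N8-N5 with a bond order of 0.61. H4-N4 has covered 84% of the way to its product bond order, and N8-H4 has covered 81% of the way to its product bond order. N8-N5 has covered 48% of the way to its product bond order, and N4-N5 has covered 42% of the way to its product bond order. The four forming and breaking bonds have made 64% of their change in bond order on average. The blind forecast that the transition state would be central does not hold: the saddle point is late. Along the path H4-N4 and N8-H4 change together, and along the path N8-H4 changes before N4-N5.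

Does charge pass between the partners on the way? The orbitals offer a starting point: the gap from the HOMO of partner B to the LUMO of partner A at B3LYP-D3(BJ)/def2-SVP, 7.4 eV, is larger than the gap from the HOMO of partner A to the LUMO of partner B at B3LYP-D3(BJ)/def2-SVP, 6.1 eV. At the saddle point, partner A has given up 0.06 e of charge at the transition state, and partner B has taken up 0.06 e of charge at the transition state.

That leaves the energy, and a convention has to be fixed for it: barriers are counted from the separated molecules; unless something else is named they are given in electronic energy, in the gas phase, at ωB97M-V/def2-TZVP//B3LYP-D3(BJ)/def2-SVP. Between the two sides of the equation stands a 0.8 kcal/mol reaction energy in electronic energy between the separate, relaxed molecules of the two sides at ωB97M-V/def2-TZVP//B3LYP-D3(BJ)/def2-SVP in the gas phase.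

What does it cost to reach the saddle point? Bending each partner into its saddle-point shape has a price: the electronic distortion energy of partner A at B3LYP-D3(BJ)/def2-SVP in the gas phase, 86.5 kcal/mol, is larger than that of partner B, 49.0 kcal/mol. Their contact brings an electronic interaction energy of -70.1 kcal/mol between the two distorted partners at the transition state at B3LYP-D3(BJ)/def2-SVP in the gas phase. The 86.5 kcal/mol of electronic energy to distort partner A, the 49.0 kcal/mol of electronic energy to distort partner B and the electronic interaction energy of -70.1 kcal/mol between them add up to the barrier of 65.4 kcal/mol in electronic energy above the separated molecules at B3LYP-D3(BJ)/def2-SVP in the gas phase.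

One number remains, the climb under the stated convention. It comes out as a barrier in electronic energy above the separated molecules at ωB97M-V/def2-TZVP//B3LYP-D3(BJ)/def2-SVP in the gas phase that comes to 75.3 kcal/mol. The blind forecast of 42.0 kcal/mol for the barrier in electronic energy above the separated molecules at ωB97M-V/def2-TZVP//B3LYP-D3(BJ)/def2-SVP in the gas phase was 33.3 kcal/mol too low.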